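What happens along the path in `CO/[CH:5]=[CH:3]/[CH:7]=[CH:6]/COC/[CH:2]=[CH:4]/F>>CO[C@H:5]1[CH:3]=[CH:7][C@H:6]2COC[C@H:2]2[C@@H:4]1F`, and how high is the barrier?

Begin with what sits on the reacting atoms. C5 carries a methoxy group and is double-bonded to C3. C4 carries a fluorine and is double-bonded to C2. C3 is joined to C7, and C7 is double-bonded to C6. A tether of a carbon, an oxygen and a carbon runs from C6 to C2. Two bonds form in the same step, C5-C4 and C6-C2. C3-C7 rises to a double bond, while C5-C3, C7-C6 and C4-C2 each drop to a single bond. The drawn product holds a six-membered ring of carbons fused to a five-membered ring that contains the oxygen.

The step drawn here, read from left to right, is an intramolecular Diels-Alder reaction.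

From the structures, the forecaster expected the two new bonds to form out of step. The forecaster reasoned that the tether would hold C6 and C2 close together. It reasoned that the methoxy group on C5 would push nucleophilic character toward C6. The forecaster assumed that the fluorine would donate toward C2 and that C4 would be a weak electrophile. The forecaster expected C6-C2 to change first and C5-C4 to close later, all within a single stage with no intermediate. The forecaster expected little activation from the fluorine, and it reasoned that the tether would compensate. Neither partner should be strongly polarized, so the transition state should lie midway between the two ends.

Now to the calculation, and to its conventions: unless something else is named, barriers are counted from the minimum at the reactant end of the path and given in electronic energy, in the gas phase, at B3LYP-D3(BJ)/def2-SVP. For the bonds, the charges are IAO charges and the bond orders are of Wiberg's kind, in the IAO basis.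

Take C5-C4 and C6-C2: once 3% of the stretch of the path in which the bonds change lies behind, the electronic energy at B3LYP-D3(BJ)/def2-SVP in the gas phase has come to 10.6 kcal/mol above the minimum at the reactant end of the path; C5-C4 measures 2.64 Å (bond order 0.06), C6-C2 measures 2.59 Å (0.06).

Where does the transition state lie? The transition state comes at 44% of the stretch of the path in which the bonds change.

Return to C5-C4 and C6-C2 at that saddle point: once 44% of the stretch of the path in which the bonds change lies behind, the electronic energy at B3LYP-D3(BJ)/def2-SVP in the gas phase has come to 21.2 kcal/mol above the minimum at the reactant end of the path; C5-C4 measures 2.25 Å (bond order 0.34), C6-C2 measures 2.18 Å (0.37).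

The blind forecast that the transition state would be central does not hold: at the transition state the two forming bonds stand, on average, at 36% of their change in bond order; under 40% counts as early and over 60% as late, so it is early; the per cent of the stretch measures something else, the place on the way.

Do C6-C2 and C5-C4 change one after the other, or in one go? The blind forecast that C6-C2 would change before C5-C4 along the path does not hold: along the path C6-C2 and C5-C4 change together.

Bond by bond, C6-C2 has made half of its change by 52% of the stretch of the path in which the bonds change, and C5-C4 has made half of its change by 54% of that stretch.

How many stages does the path have? The blind forecast that the path would run in one stage holds: the path has a single stage.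

How high is the climb? The calculation arrives at a barrier that comes to 26.0 kcal/mol in electronic energy above the minimum at the reactant end of the path at ωB97M-V/def2-TZVP//B3LYP-D3(BJ)/def2-SVP in the gas phase. The path itself has a barrier that comes to 21.2 kcal/mol in electronic energy above the minimum at the reactant end of the path at B3LYP-D3(BJ)/def2-SVP in the gas phase.

The blind forecast of 23.0 kcal/mol for the barrier in electronic energy above the minimum at the reactant end of the path at B3LYP-D3(BJ)/def2-SVP in the gas phase came out 1.8 kcal/mol too high, which counts as a hit.

At 44% of the stretch of the path in which the bonds change, the path is not yet at its end: the energy there lies 57.2 kcal/mol above the minimum at the product end of the path. The whole step carries a -36.0 kcal/mol reaction energy in electronic energy between the minima at the two ends of the path at B3LYP-D3(BJ)/def2-SVP in the gas phase.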